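`[F:8][C:5][F:1].CC(C)(c1cccc(Cl)c1)[C:4]#[CH:2]`

C5-C2 and C5-C4: are these the bonds you have to make, and is there any bond to break? Look at the reaction as drawn: `[F:8][C:5][F:1].CC(C)(c1cccc(Cl)c1)[C:4]#[CH:2]>>CC(C)(c1cccc(Cl)c1)[C:4]1=[CH:2][C@@:5]1([F:8])[F:1]`. The step drawn here, read from left to right, is an addition of a singlet carbene to an alkyne (a cyclopropene forms).

What is the molecule with F8 and F1? It is difluorocarbene, whose carbon C5 carries those two fluorine atoms and has no other neighbour. And its partner? It is a terminal alkyne, with a triple bond between C2 and C4. C2 is the end of the chain and bears one hydrogen. What hangs on C4? A carbon with no hydrogen of its own, which holds two methyl groups and a phenyl ring, and that ring has a chlorine meta to the point of attachment.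

Now take the drawing from left to right. Two bonds form, C5-C2 and C5-C4, and you can see that the drawing breaks none. What becomes of C2-C4? It is a triple bond in the alkyne and a double bond in the product. What do you get on the right? A three-membered ring of C2, C4 and C5, with the double bond inside the ring. Count the neighbours there, and you find four on C5 and three each on C2 and C4.

The zero of every barrier is the separated molecules; all barriers rest on electronic energies from B3LYP-D3(BJ)/def2-SVP; the structures are the gas-phase ones throughout, and a solvent model is laid on them in single-point calculations. For this step the calculation gives a barrier of 5.7 kcal/mol in the gas phase and of 7.0 kcal/mol in a conductor-like polarizable continuum model of acetonitrile, and the shift is +1.3 kcal/mol. Across the 101 steps counted in this class, the shift of the barrier has +1.3 kcal/mol as its median and +0.9 kcal/mol to +1.7 kcal/mol as the span of eight in ten; this step, itself counted, lies within that span. For a further step that belongs to this class, the class's rule gives that step's barrier in the conductor-like model of acetonitrile as the one in the gas phase plus 1.3 kcal/mol; the margin on that is 0.4 kcal/mol, the farthest that the span runs from its median; the margin takes up the spread of the shift: how near a continuum model comes to a real solvent is another matter. For the step at hand, 5.7 kcal/mol plus 1.3 kcal/mol gives 7.0 kcal/mol, the very value computed in the conductor-like model of acetonitrile, to the tenth; with nothing added the gap would be 1.3 kcal/mol.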